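The bonds to be made and broken stand on the labelled atoms of this step: `C/[CH:3]=[CH:1]/[CH:5]=[CH:4]/COC/[CH:2]=[CH:7]/C(F)(F)F>>C[C@@H:3]1[CH:1]=[CH:5][C@@H:4]2COC[C@H:2]2[C@@H:7]1C(F)(F)F`. As drawn, from left to right, this step is an intramolecular Diels-Alder reaction. C3-C7 and C4-C2 are the new bonds on the product side. C3-C1, C5-C4 and C7-C2, each double in the reactant, each drops to a single bond, and C1-C5 rises to a double bond. The reactant is an open-chain ether. One methylene group on its oxygen carries the conjugated diene, which runs C4, C5, C1, C3; the other carries C2, the alkene carbon whose partner is C7. All three double bonds of the reactant are drawn with E geometry. C3 bears a methyl group and one hydrogen, and C7 bears a trifluoromethyl group and one hydrogen. C4 and C2 each bear one hydrogen and one of the two methylene groups of the oxygen link, while C1 and C5 bear one hydrogen each. The product is a bicyclic ether: a six-membered carbocycle with one double bond, fused to a five-membered ring that contains the oxygen. C4-C2 is the bond shared by the two rings, and C3, C7, C2 and C4 are drawn as stereocentres. Reaction energies are differences between the reactant and the product, each at its lowest located minimum; the comparison is of electronic energies in the gas phase; both levels are run on one set of geometries, from B3LYP-D3(BJ)/def2-SVP. This step's reaction energy is -31.3 kcal/mol at B3LYP-D3(BJ)/def2-SVP and -23.6 kcal/mol at B3LYP-D3(BJ)/def2-TZVP: a shift of +7.7 kcal/mol. Among the 360 steps counted for this class, the same change of level shifts the reaction energy by +6.1 kcal/mol in the median, by +5.0 kcal/mol to +7.9 kcal/mol in eight of ten; this step, one of those counted, lies inside that span. On a further step of the class, add 6.1 kcal/mol to its reaction energy at B3LYP-D3(BJ)/def2-SVP to estimate the one at B3LYP-D3(BJ)/def2-TZVP, usually to within 1.8 kcal/mol, as far as that span reaches from the median; the margin is on the shift between the two levels alone, not on how accurate either level is. For this step the rule yields -31.3 kcal/mol plus 6.1 kcal/mol, that is -25.2 kcal/mol; the value computed at B3LYP-D3(BJ)/def2-TZVP is -23.6 kcal/mol, a gap of 1.6 kcal/mol, inside the margin.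

How often such an estimate holds was counted on some computed cases of the class; for further cases it may hold less often.

B3LYP-D3(BJ)/def2-TZVP puts this step's reaction energy too high: on the same geometries ωB97M-V/def2-TZVP gives -35.0 kcal/mol.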